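Start with the drawing: `C[S:7][O:1][CH2:2][C:9]#[C:6]c1ccco1>>C[S@@:7](=[O:1])[C:6](c1ccco1)=[C:9]=[CH2:2]`. S7 carries a methyl group and is bonded to O1. O1 sits on the methylene carbon C2, C2 is joined to the alkyne carbon C9, and the triple bond runs on to C6, which carries the 2-furyl ring. The other member, `C[S:7][O:1][CH2:2][C:9]#[C:6]c1ccccc1Cl`, has a 2-chlorophenyl ring in that place. That is the one change, and it sits on an atom that gains a bond: C6-S7 forms, and C2-O1 breaks. The reacting atoms C6, S7, O1, C2 and C9 form a ring of five atoms at the transition state. On the product side, `[CH2:2]=[C:9]=[C:6](c1ccco1)[S@@:7](C)=[O:1]`, sulfur is drawn as a sulfoxide on C6, and C6, C9 and C2 make up an allene with a methylene end.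

The forecaster judged C6 to be the most sensitive position of the rearrangement. The forecaster reasoned that C6 would take on excess electron density as sulfur approached. A ring able to accept that density should help the shift, and one that pushes density in should hinder it. The forecaster judged the 2-chlorophenyl ring to be withdrawing through its chlorine, which would make C6 a better acceptor for sulfur. The 2-furyl ring was expected to feed density onto C6 and make the approach of sulfur less favourable. The forecaster concluded that the 2-chlorophenyl member would have the lower barrier, and that the ring on C6 would open a gap between the two barriers.

Energies are given in electronic energy at ωB97M-V/def2-TZVP//B3LYP-D3(BJ)/def2-SVP in the gas phase, unless something else is named, and a barrier is counted from the minimum at the reactant end of the path. The blind forecast that the 2-chlorophenyl member would have the lower barrier does not hold: the barrier in electronic energy above the minimum at the reactant end of the path at ωB97M-V/def2-TZVP//B3LYP-D3(BJ)/def2-SVP in the gas phase for the 2-chlorophenyl member, 23.8 kcal/mol, is higher than that for the 2-furyl member, 21.2 kcal/mol. On the size of the gap, the blind forecast of 1.5 kcal/mol for the gap by which the 2-chlorophenyl member would lie below the other, both barriers taken in electronic energy above the minimum at the reactant end of the path at ωB97M-V/def2-TZVP//B3LYP-D3(BJ)/def2-SVP in the gas phase, came out 4.1 kcal/mol too large. In the calculation, the barrier in electronic energy above the minimum at the reactant end of the path at ωB97M-V/def2-TZVP//B3LYP-D3(BJ)/def2-SVP in the gas phase of the 2-furyl member lies 2.6 kcal/mol below that of the 2-chlorophenyl member. Another pair of barriers comes with the geometries, and the calculation gives a 21.2 kcal/mol barrier in electronic energy above the minimum at the reactant end of the path at B3LYP-D3(BJ)/def2-SVP in the gas phase for the 2-furyl member. Its counterpart is a 22.7 kcal/mol barrier in electronic energy above the minimum at the reactant end of the path at B3LYP-D3(BJ)/def2-SVP in the gas phase for the 2-chlorophenyl member.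

Now the two transition states. The varied ring stands on C6. The bond to ask about next is C6-S7. In the optimised structures, C6-S7 at the transition state of the 2-chlorophenyl member, 2.37 Å, is longer than that bond at the transition state of the 2-furyl member, 2.25 Å. Bond orders come in here: by bond order is meant the Wiberg bond order in the IAO basis, at B3LYP-D3(BJ)/def2-SVP. For how far this bond has come, the share of its change in bond order that C6-S7 has made at the transition state of the 2-chlorophenyl member, 44%, is smaller than that at the transition state of the 2-furyl member, 56%.

Then the other end of the five-membered ring of reacting atoms, the breaking bond: C2-O1 at the transition state of the 2-chlorophenyl member, 2.03 Å, is longer than that bond at the transition state of the 2-furyl member, 1.85 Å. In terms of bond order, the share of its change in bond order that C2-O1 has made at the transition state of the 2-furyl member, 47%, is smaller than that at the transition state of the 2-chlorophenyl member, 61%. As for the position on the path, the transition state is central in both members. At the far end of the step, the reaction energy in electronic energy between the minima at the two ends of the path at ωB97M-V/def2-TZVP//B3LYP-D3(BJ)/def2-SVP in the gas phase for the 2-chlorophenyl member, -1.3 kcal/mol, and that for the 2-furyl member, -1.9 kcal/mol, are about the same.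

Does the C2-O1 distance at the transition state go along with the barrier here?

In this pair the lower barrier in electronic energy above the minimum at the reactant end of the path at ωB97M-V/def2-TZVP//B3LYP-D3(BJ)/def2-SVP in the gas phase goes with the shorter C2-O1 distance at the transition state.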